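The diene `[CH2:2]=[CH:6][C:3](=[CH2:9])OC` carries a methoxy group on C3, an inner carbon of its four-carbon chain, and ends in the two methylene carbons C2 and C9. Its partner `N#C/[CH:1]=[CH:7]\C#N` has one cyano group on each of C1 and C7, both on the same side of the double bond.

Which bonds must change? C2-C1 forms and C9-C7 forms, so a six-membered ring closes. C6-C3 rises to a double bond. C2-C6 drops to a single bond. C3-C9 drops to a single bond, and C1-C7 drops to a single bond. The product is `COC1=CC[C@@H](C#N)[C@@H](C#N)C1`, and the path treated here is the exo one.

How high should the climb be? The forecaster reasoned that the methoxy group pushes up the filled orbital of the diene, while the cyano groups were thought to pull down the empty orbital of the partner. To the forecaster this was a matched pair, and it expected the exo approach to cost only slightly above what such a pair would normally need. For the reaction energy the forecaster argued that two pi bonds are traded for two sigma bonds, and it expected the cyano groups to take a little away from that release.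

A convention comes ahead of any energy: the level is ωB97M-V/def2-TZVP//B3LYP-D3(BJ)/def2-SVP in the gas phase and the energies are given in electronic energy, unless something else is named; a barrier is counted from the separated molecules. With it fixed, the saddle point stands as an 18.3 kcal/mol barrier in electronic energy above the separated molecules at ωB97M-V/def2-TZVP//B3LYP-D3(BJ)/def2-SVP in the gas phase. The blind forecast of 14.0 kcal/mol for the barrier in electronic energy above the separated molecules at ωB97M-V/def2-TZVP//B3LYP-D3(BJ)/def2-SVP in the gas phase came out 4.3 kcal/mol too low.

What do the other kinds of energy make of the same saddle point? On the vibrational side, going from electronic energy to electronic energy with zero-point energy at B3LYP-D3(BJ)/def2-SVP in the gas phase raises the barrier, counted from the separated molecules, by 1.6 kcal/mol. The enthalpy of activation is the difference in heat content between the saddle point and the starting point, thermal energy of motion included. For it, going from electronic energy to enthalpy at B3LYP-D3(BJ)/def2-SVP in the gas phase moves the barrier, counted from the separated molecules, by 0.9 kcal/mol, which counts as about the same. With low modes damped and the standard state changed, the calculation arrives at a 31.2 kcal/mol barrier in free energy (low modes after Grimme, 1 M) above the separated molecules at ωB97M-V/def2-TZVP//B3LYP-D3(BJ)/def2-SVP in the gas phase.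

From where is the count taken? The two partners can meet in a complex, and from there the same saddle point is a 22.5 kcal/mol barrier in electronic energy above the complex of the two partners at ωB97M-V/def2-TZVP//B3LYP-D3(BJ)/def2-SVP in the gas phase.

What remains is the far side of the step, which lies at a reaction energy of -49.7 kcal/mol in electronic energy between the separate, relaxed molecules of the two sides at ωB97M-V/def2-TZVP//B3LYP-D3(BJ)/def2-SVP in the gas phase. As to this energy, the blind forecast of -34.0 kcal/mol for the reaction energy in electronic energy between the separate, relaxed molecules of the two sides at ωB97M-V/def2-TZVP//B3LYP-D3(BJ)/def2-SVP in the gas phase came out 15.7 kcal/mol too high.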